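Student: What happens to the ring and the alkyne along the path of `c1n[cH:5][n:1][n:8][cH:9]1.CCO[C:7]#[CH:4]>>CCO[c:7]1[cH:5]nc[cH:9][cH:4]1.[N:8]#[N:1]`?

Tutor: Start with the bonds that have to be made and broken. C9-C4 and C5-C7 form, and each joins a ring carbon to an alkyne carbon. C9-N8 and N1-C5 break, and each cuts a ring carbon from a ring nitrogen. N8 and N1 are neighbours in the ring, and that pair leaves as `[N:8]#[N:1]`. In the alkyne `[CH:4]#[C:7]OCC`, C4 carries the hydrogen and C7 carries the ethoxy group. In the ring, C5 is bonded to N1 and to the third ring nitrogen, and C9 is bonded to N8 and to an unlabelled ring carbon. That third nitrogen and that unlabelled carbon stay in the new ring. The six-membered ring of `c1[cH:9][n:8][n:1][cH:5]n1` holds three nitrogens, and the six-membered ring of `CCO[c:7]1[cH:4][cH:9]cn[cH:5]1` holds one. In `CCO[c:7]1[cH:4][cH:9]cn[cH:5]1`, C7 is bonded to C4 and C5, and the ethoxy oxygen stays on C7.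

As drawn, from left to right, this step is a Diels-Alder reaction of a triazine or pyridazine with an alkyne in which dinitrogen leaves in the same kinetic step. From the saddle point the path followed at this level leads down to the aromatic ring and dinitrogen and passes the bicyclic adduct's geometry without stopping at a minimum.

With the atoms in hand, we can walk the path. Two conventions come along with us: the level is B3LYP-D3(BJ)/def2-SVP in the gas phase, the energies are given in electronic energy and a barrier is counted from the complex of the two partners, unless something else is named. Also, by bond order is meant the Wiberg bond order in the IAO basis. Keep your eye on C9 and C4, on C5 and C7, the two pairs of atoms that join, and on the ring bonds C9-N8 and N1-C5. At 2% of the stretch of the path in which the bonds change, the electronic energy at B3LYP-D3(BJ)/def2-SVP in the gas phase is 20.3 kcal/mol above the complex of the two partners, with C9-C4 at 2.48 Å (bond order 0.09), C5-C7 at 2.47 Å (0.09), C9-N8 at 1.34 Å (1.43), N1-C5 at 1.35 Å (1.39).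

Where does the transition state lie? 15% of the stretch of the path in which the bonds change lies before the transition state. The summit of the path carries a 27.3 kcal/mol barrier in electronic energy above the complex of the two partners at B3LYP-D3(BJ)/def2-SVP in the gas phase. Beside it stands a 28.4 kcal/mol barrier in electronic energy above the complex of the two partners at ωB97M-V/def2-TZVP//B3LYP-D3(BJ)/def2-SVP in the gas phase.

How far have the four bonds moved at that saddle point? The four forming and breaking bonds have made 19% of their change in bond order at the transition state, on average: by that measure (under 40% early, over 60% late) it is early; where it lies on the way, in per cent of the stretch, is another measure. How do C9-C4 and C5-C7 compare there? C9-C4 and C5-C7 are about equally far along at the transition state. And the two ring bonds, C9-N8 and N1-C5? At the transition state, N1-C5 and C9-N8 are about equally far along.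

Do the bonds change together or one after the other? Along the path C5-C7 and C9-C4 change together, and along the path C9-N8 and N1-C5 change together. Across the two pairs, along the path C9-N8 lags behind C9-C4, and along the path C5-C7 changes before N1-C5. Where along the stretch is each bond midway? C9-C4 is half changed at 29% of the stretch of the path in which the bonds change, and C5-C7 is half changed at 28% of that stretch. For the ring bonds, C9-N8 is half changed at 67% of that stretch, and N1-C5 is half changed at 69% of that stretch. The path runs in two stages through a single transition state, with no minimum between them.

Now return to C9-N8 and N1-C5, the two bonds that break. At 75% of the stretch of the path in which the bonds change, the electronic energy at B3LYP-D3(BJ)/def2-SVP in the gas phase is 32.3 kcal/mol below the complex of the two partners, with C9-C4 at 1.47 Å (bond order 1.13), C5-C7 at 1.47 Å (1.07), C9-N8 at 1.81 Å (0.56), N1-C5 at 1.78 Å (0.59). At 75% of that stretch the path is not yet at its end: the energy there lies 69.3 kcal/mol above the minimum at the product end of the path. The step as a whole has a -101.6 kcal/mol reaction energy in electronic energy between the minima at the two ends of the path at B3LYP-D3(BJ)/def2-SVP in the gas phase.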